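`C/[N+:7]([O-:1])=[CH:4]/C1CC1.C[C:6]#[CH:3]`

The reacting atoms O1, N7, C4, C6 and C3 form a ring of five atoms at the transition state. Three of them come from `C/[N+:7]([O-:1])=[CH:4]/C1CC1`, where O1 carries the formal negative charge, N7 the positive one, and C4 is the carbon that holds the cyclopropyl group. The other two come from `C[C:6]#[CH:3]`, in which C6 bears the methyl group and C3 the hydrogen.

What has to happen can be read off the product, `C[N:7]1[O:1][CH:3]=[C:6](C)[C@@H:4]1C1CC1`. C4-C6 forms and O1-C3 forms, and with these two new bonds the ring closes. C4-N7 drops to a single bond. C6-C3, drawn triple in the alkyne, is drawn double in the product. The methyl group on C6 ends up next to the carbon with the cyclopropyl group, and C3 sits next to the oxygen.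

The drawn structures leave several things open. Does everything happen in one go, or is there a halt on the way? Where on the path does the energy reach its top? How far have the two new bonds come there? And how high is that top?

The question of a halt comes before the others, and a measure of bonding is needed for it: bond orders are Wiberg bond orders in the IAO basis. Followed in this measure from one end to the other, along the path the bonds change in one stage.

Energies need a convention as well: barriers are counted from the complex of the two partners; unless something else is named they are given in electronic energy, in the gas phase, at B3LYP-D3(BJ)/def2-SVP.

Now to the top of the path. What there is to look at here are the two gaps that are to close, the one between C4 and C6 and the one between O1 and C3, and the bonding that has built up across each. The calculation finds that at 38% of the stretch of the path in which the bonds change the electronic energy at B3LYP-D3(BJ)/def2-SVP in the gas phase is 19.7 kcal/mol above the complex of the two partners, with C4-C6 at 2.22 Å (bond order 0.33), O1-C3 at 2.08 Å (0.34).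

Is this point the saddle point itself? It is: the transition state comes at 38% of the stretch of the path in which the bonds change. As for its character, judged by how far the bond changes have come, the transition state is early.

How do the two new bonds compare at this place? In the computed bond orders, C4-C6 and O1-C3 are about equally far along at the transition state.

How high is the top, then? The path's own level yields a barrier in electronic energy above the complex of the two partners at B3LYP-D3(BJ)/def2-SVP in the gas phase that comes to 19.7 kcal/mol. A single-point energy on the same geometries gives a barrier in electronic energy above the complex of the two partners at ωB97M-V/def2-TZVP//B3LYP-D3(BJ)/def2-SVP in the gas phase that comes to 22.4 kcal/mol.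

Beyond the saddle point, each of the forming bonds can be asked where it passes the middle of its change. For the carbon-carbon bond, C4-C6 reaches half of its change at 50% of the stretch of the path in which the bonds change. For the bond from oxygen to carbon, O1-C3 reaches half of its change at 54% of that stretch.

What remains is the product end of the path. The things to look at there are again the two distances in the closed ring, the bond orders that go with them, and the energy against the starting complex: at 99% of the stretch of the path in which the bonds change the electronic energy at B3LYP-D3(BJ)/def2-SVP in the gas phase is 29.9 kcal/mol below the complex of the two partners, with C4-C6 at 1.57 Å (bond order 0.94), O1-C3 at 1.44 Å (1.00).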